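`C=C/[CH:6]=[N+:2](/C)[CH2-:8].C/[CH:9]=[CH:4]/OC(F)(F)F`

What happens to this ring closure when the trifluoromethoxy group on C4 is replaced by a cyanomethyl group?

The single change is that group on C4, and the two reactions are otherwise drawn alike. The trifluoromethoxy member is `C=C/[CH:6]=[N+:2](/C)[CH2-:8].C/[CH:9]=[CH:4]/OC(F)(F)F>>C=C[C@@H:6]1[N:2](C)[CH2:8][C@@H:9](C)[C@@H:4]1OC(F)(F)F`, and the cyanomethyl member is `C=C/[CH:6]=[N+:2](/C)[CH2-:8].C/[CH:9]=[CH:4]/CC#N>>C=C[C@H:6]1[N:2](C)[CH2:8][C@H:9](C)[C@H:4]1CC#N`. In both reactions, C6 and C8 are the ends of the dipole, with N2 between them, and C4 and C9 are the alkene carbons. C6-C4 forms, C8-C9 forms, and a ring of five atoms closes. In the same step, C4-C9 drops to a single bond, and C6-N2 drops to a single bond as well.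

Now place the change. C4 gains a bond, so the varied group stands directly on a reacting atom. In one member an oxygen is attached to C4, and in the other a methylene carbon is attached there. That leaves three questions. How high is the barrier in each member? How far have the new bonds come at the transition state? Where does each reaction end?

Start with the energies. Here the level is ωB97M-V/def2-TZVP//B3LYP-D3(BJ)/def2-SVP in the gas phase, energies are told in electronic energy and a barrier is measured from the separated molecules, save where something else is named. For the barrier, going from the trifluoromethoxy member to the cyanomethyl member lowers the barrier in electronic energy above the separated molecules at ωB97M-V/def2-TZVP//B3LYP-D3(BJ)/def2-SVP in the gas phase by 2.1 kcal/mol, from 5.4 kcal/mol to 3.3 kcal/mol.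

Next, look at the transition states. Each member has an endo transition state, with five reacting atoms in its ring. Endo and exo go by the alkene's methyl group here, and not by the group that is varied. The bond orders are of Wiberg's kind, in the IAO basis, at B3LYP-D3(BJ)/def2-SVP. The bond to ask about next is C6-C4, which closes at the atom carrying the varied group. Then comes C8-C9, at the other end of the alkene. How far has each one come, and how evenly? The two members are about the same in the mean share of their change in bond order that the two forming bonds have made, the share of its change in bond order that C6-C4 has made, the share of its change in bond order that C8-C9 has made and the synchronicity, all at the transition state. And where do the two transition states stand on the path? Here, the transition state is early in both members.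

Then we come to the end of the step, the ring `C=C[C@H]1[C@@H](OC(F)(F)F)[C@H](C)CN1C` in one member and `C=C[C@@H]1[C@H](CC#N)[C@@H](C)CN1C` in the other. For these two products, the reaction energy in electronic energy between the separate, relaxed molecules of the two sides at ωB97M-V/def2-TZVP//B3LYP-D3(BJ)/def2-SVP in the gas phase for the trifluoromethoxy member, -69.4 kcal/mol, and that for the cyanomethyl member, -68.7 kcal/mol, are about the same.

Finally, take the barrier once more, from the energies of the geometry calculation: the barrier in electronic energy above the separated molecules at B3LYP-D3(BJ)/def2-SVP in the gas phase for the cyanomethyl member, -0.6 kcal/mol, is lower than that for the trifluoromethoxy member, 1.0 kcal/mol.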